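Student: In this ring opening the hydroxymethyl group has to change partners, so what does the saddle point look like and how high does it sit?

Begin with the drawing of the reactant, `O=[C:5]1[N:3]([CH2:8]O)[O:1]1`. Three atoms, C5, N3 and O1, close a ring. C5 carries a carbonyl oxygen outside the ring. N3 carries the methylene carbon C8, and C8 in turn bears a hydroxyl group. O1 has only its two ring neighbours. Now set the product beside it, `O=[C:5]=[N:3][O:1][CH2:8]O`. There is no ring in it. The nitrogen-oxygen bond is kept, C8 sits on O1, and C5 is drawn with two double bonds, one to its outer oxygen and one to N3.

Comparing the two drawings gives the list of changes. C8-N3 breaks. O1-C5 breaks. C8-O1 forms. N3-C5 rises to a double bond. The reacting atoms C8, N3, C5 and O1 make up a ring of four atoms at the transition state.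

What would one say from the structures alone? A forecaster who saw no numbers reasoned that opening the small ring should be the easy part of the change. It thought that the lone pair on N3 would push toward C5 and help O1 to let go. The forecaster therefore expected O1-C5 to be the further advanced of the two, stretched past a normal single bond, and it expected C8-O1 to be long and forming late. The forecaster pictured C8 in a bridged position between N3 and O1, and it thought that the neighbouring hydroxyl oxygen could soften the cost of the positive charge building on C8. It weighed the release from ring opening against the demands of the bridged group, and that weighing is where its guess for the barrier came from.

Now the geometry. The calculation places C8-N3 measuring 2.25 Å at the transition state, so the migrating carbon stands away from its old partner. For the other two bonds, O1-C5 at the transition state, 1.38 Å, is shorter than C8-O1, 2.23 Å. On the ring bond: the blind forecast of 1.95 Å for O1-C5 at the transition state came out 0.57 Å too long. On the new bond: the forecast of 2.05 Å for C8-O1 came out 0.18 Å too short.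

Lengths alone do not tell how far each bond has come, and for that we need a second yardstick: bond orders are Wiberg bond orders in the IAO basis and charges are IAO charges, at B3LYP-D3(BJ)/def2-SVP on the data set's geometries. On the bond that holds the migrating group: C8-N3 has made 78% of its change in bond order at the transition state. On the ring bond and the new bond: O1-C5 has made 17% of its change in bond order, and C8-O1 has made 16% of its change in bond order. On these two changing bonds: the blind forecast that O1-C5 would be further along than C8-O1 at the transition state does not hold: at the transition state, O1-C5 and C8-O1 are about equally far along. The contrast inside the four-atom ring is plain, because the bond order of O1-C5 at the transition state, 0.89, is larger than that of C8-N3, 0.23. What does C8 look like while it is held by neither neighbour? The calculation gives 0.19 e on C8 at the transition state, flanked by -0.37 e on N3 and -0.41 e on O1. Averaging over the bonds, on average the three forming and breaking bonds stand at 37% of their change in bond order, and the transition state is early.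

Only now the energies, and a word on convention comes with them: energies are given in electronic energy at B3LYP-D3/TZVP in the gas phase, unless something else is named, and a barrier is counted from the reactant as the data set optimised it on its own. The energies are the RGD1 data set's own, at B3LYP-D3/TZVP; the set assigned the saddle point to this reaction with a trained classifier and reports no path followed from it at a DFT level; bond orders and charges are ours, at B3LYP-D3(BJ)/def2-SVP on the data set's geometries. The data set lists this step in the opposite direction: the side told here as the reactant is the one that it lists as the product, and the barrier told here is counted from the data set's own energies of the saddle point and of that side.

For the climb the calculation gives a 58.5 kcal/mol barrier in electronic energy at B3LYP-D3/TZVP in the gas phase (above the reactant as the data set optimised it on its own). On the height: the blind forecast of 30.0 kcal/mol for the barrier in electronic energy at B3LYP-D3/TZVP in the gas phase (above the reactant as the data set optimised it on its own) came out 28.5 kcal/mol too low. How do the two sides compare? The calculation gives a -10.5 kcal/mol reaction energy in electronic energy at B3LYP-D3/TZVP in the gas phase (between the molecules of the two sides, each as the data set optimised it on its own). For the way back, the calculation gives a reverse barrier in electronic energy at B3LYP-D3/TZVP in the gas phase (above the product as the data set optimised it on its own) that comes to 69.0 kcal/mol.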